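Look first at what sits on the reacting atoms of `CO[C:8](C)=[C:4]=O` and `[O:1]=[CH:9]C1OCCO1`. C8 carries a methoxy group and a methyl group and is double-bonded to C4, the central carbon of the ketene. C9 is the aldehyde carbon, double-bonded to O1, and a dioxolane ring sits next to it. What has to change? Two bonds form, C8-C9 and C4-O1, while C8-C4 and C9-O1 each drop to a single bond. The product `CO[C@]1(C)C(=O)O[C@H]1C1OCCO1` holds a four-membered lactone ring.

How high should the barrier be? The forecaster reasoned that no Lewis acid would assist the carbonyl. It expected the methoxy group on C8 to ease the attack compared with a bare ketene. Charge separation should still cost energy in the gas phase. And the energy of reaction? The forecaster reasoned that two pi bonds would be traded for two new single bonds. The new four-membered ring should give back part of that gain. It expected a step that would release energy.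

Now to the calculation: energies are given in electronic energy at ωB97M-V/def2-TZVP//B3LYP-D3(BJ)/def2-SVP in the gas phase, unless something else is named, and a barrier is counted from the separated molecules. The saddle point of this step has a barrier in electronic energy above the separated molecules at ωB97M-V/def2-TZVP//B3LYP-D3(BJ)/def2-SVP in the gas phase that comes to 14.2 kcal/mol. The blind forecast of 26.0 kcal/mol for the barrier in electronic energy above the separated molecules at ωB97M-V/def2-TZVP//B3LYP-D3(BJ)/def2-SVP in the gas phase came out 11.8 kcal/mol too high. What about the two ends of the reaction? The calculation finds a reaction energy of -48.2 kcal/mol in electronic energy between the separate, relaxed molecules of the two sides at ωB97M-V/def2-TZVP//B3LYP-D3(BJ)/def2-SVP in the gas phase. As for this quantity, the blind forecast of -27.0 kcal/mol for the reaction energy in electronic energy between the separate, relaxed molecules of the two sides at ωB97M-V/def2-TZVP//B3LYP-D3(BJ)/def2-SVP in the gas phase came out 21.2 kcal/mol too high.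

Now walk through the kinds of energy, and keep your count at the separated molecules. First you meet a barrier in electronic energy with zero-point energy above the separated molecules at ωB97M-V/def2-TZVP//B3LYP-D3(BJ)/def2-SVP in the gas phase that comes to 15.7 kcal/mol. Next comes a barrier in enthalpy above the separated molecules at ωB97M-V/def2-TZVP//B3LYP-D3(BJ)/def2-SVP in the gas phase that comes to 15.1 kcal/mol. The step then shows a barrier in free energy (harmonic, 1 atm) above the separated molecules at ωB97M-V/def2-TZVP//B3LYP-D3(BJ)/def2-SVP in the gas phase that comes to 28.8 kcal/mol. Change the treatment of the low modes and you read a barrier in free energy (low modes after Grimme, 1 atm) above the separated molecules at ωB97M-V/def2-TZVP//B3LYP-D3(BJ)/def2-SVP in the gas phase that comes to 29.6 kcal/mol.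

What is a standard state? It says at which fixed concentration a dissolved species has its free energy counted. On that footing you find a barrier in free energy (harmonic, 1 M) above the separated molecules at ωB97M-V/def2-TZVP//B3LYP-D3(BJ)/def2-SVP in the gas phase that comes to 26.9 kcal/mol. The companion value is a barrier in free energy (low modes after Grimme, 1 M) above the separated molecules at ωB97M-V/def2-TZVP//B3LYP-D3(BJ)/def2-SVP in the gas phase that comes to 27.7 kcal/mol.

Where else can the count begin? The two partners form a complex, a minimum of its own, and from there the calculation has a barrier in electronic energy above the complex of the two partners at ωB97M-V/def2-TZVP//B3LYP-D3(BJ)/def2-SVP in the gas phase that comes to 19.9 kcal/mol. That same complex also gives a barrier in free energy (low modes after Grimme, 1 atm) above the complex of the two partners at ωB97M-V/def2-TZVP//B3LYP-D3(BJ)/def2-SVP in the gas phase that comes to 21.9 kcal/mol. Counted from the complex of the two partners the barrier in electronic energy at B3LYP-D3(BJ)/def2-SVP in the gas phase is 8.3 kcal/mol higher than counted from the separated molecules. Keep basis-set superposition in mind: with a double-zeta basis, partners that sit close use each other's basis functions, so the complex and the saddle point both come out a few kcal/mol too low relative to the separated molecules.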